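`C[C:2](=[O:6])[C:8](C(F)(F)F)=[C:1]=[O:7].C[C:9]#[CH:4]>>C[c:2]1[o:6][cH:4][c:9](C)[c:1](=[O:7])[c:8]1C(F)(F)F`

`COC(OC)[C:8](=[C:1]=[O:7])[C:2](C)=[O:6].C[C:9]#[CH:4]>>COC(OC)[c:8]1[c:1](=[O:7])[c:9](C)[cH:4][o:6][c:2]1C`

The two reactions drawn here belong to one class: read from left to right, each is a [4+2] cycloaddition of an alpha-oxoketene with an alkyne to a 4H-pyran-4-one.

Only one thing changes between the two drawings: the group on C8, a trifluoromethyl group in the trifluoromethyl member and a dimethoxymethyl group in the dimethoxymethyl member. Note to self: the atom labels are the same in both. One partner is the alpha-oxoketene. Its C8 is bonded to C2, a ketone carbon carrying a methyl group and O6, and to C1, the ketene carbon, which is double-bonded to O7. The other partner, the same in both members, is propyne, with its methyl group on C9 and a hydrogen on C4. Two bonds form, O6-C4 and C1-C9, and no bond breaks. C2-C8 rises to a double bond, O6-C2 and C8-C1 each drop to a single bond, and C4-C9 drops to a double bond. C8 forms no new bond itself; the changed group sits on it, one atom away from C1, which does. Each product has a six-membered ring with one oxygen in it. The ring runs O6, C2, C8, C1, C9, C4; C1 keeps O7 as a ketone, C2 and C9 carry methyl groups, C4 carries a hydrogen, and the changed group stays on C8.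

Two barriers that lie 1.0 kcal/mol or less apart count as too close to call; the geometries come from B3LYP-D3(BJ)/def2-SVP for both kinds of energy, the harmonic frequencies from the same level; for either member a barrier is the height above the separated molecules; the level B3LYP-D3(BJ)/def2-SVP and the gas phase apply to every barrier here; a free energy here means 298.15 K and an ideal gas at 1 atm for every molecule; two freely moving molecules have become one body at the saddle point, which trades translation and rotation for vibration, and the free energy counts this trade where the electronic energy does not.

In electronic energy the calculation gives 16.4 kcal/mol for the trifluoromethyl member and 17.9 kcal/mol for the dimethoxymethyl member; between the two lies a gap of 1.5 kcal/mol, the trifluoromethyl member being the lower.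

The trifluoromethyl member comes to a barrier of 29.2 kcal/mol in free energy, the dimethoxymethyl member to one of 31.5 kcal/mol; the trifluoromethyl member's is the lower by 2.3 kcal/mol.

With the change of the kind of energy the trifluoromethyl member's barrier moves by +12.8 kcal/mol and the dimethoxymethyl member's by +13.6 kcal/mol; the dimethoxymethyl member's barrier less the trifluoromethyl member's makes a gap of +1.5 kcal/mol before the change and of +2.3 kcal/mol after, a move of 0.8 kcal/mol.

With 299 pairs of 216 reactions of this class counted, the median size of a barrier's move is 12.7 kcal/mol, that of a gap's move 0.5 kcal/mol; 0.8 kcal/mol or less is the move of eight gaps in ten; among the 196 pairs with a called gap in electronic energy the order is the same in free energy for 170, the other way round for none and too close to call for 26; this pair is one of those counted.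

When a further pair of the class is taken up, take the gap in electronic energy as the estimate of the gap in free energy, usually to within 0.8 kcal/mol; the barriers themselves move at least twice as far: 12.7 kcal/mol in the median against 0.5 kcal/mol; these numbers are on the change of the kind of energy alone, not on how true the harmonic treatment is.

Worked on this pair: a move of 0.8 kcal/mol, within the allowance of 0.8 kcal/mol; and the order stands: the lower barrier is the trifluoromethyl member's in electronic energy and in free energy.

How often such an estimate holds was counted on some computed cases of the class; for further cases it may hold less often.

The electronic barriers are better taken from ωB97M-V/def2-TZVP, which on the same geometries gives 23.8 kcal/mol for the trifluoromethyl member and 25.5 kcal/mol for the dimethoxymethyl member.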